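Bonds to make and break, as drawn in `c1coc([C:9]2=[CH:4]CCC[C@@H:3]2[N:8]=[N+:7]=[N-:6])c1>>c1coc([C:9]2=[CH:3]CCC[C@H:4]2[N:6]=[N+:7]=[N-:8])c1`: N6-C4 forms, N8-C3 breaks. The step drawn here, read from left to right, is a [3,3]-sigmatropic shift of an allylic azide (Winstein rearrangement). The two sides of this step are mirror images of one molecule, which a drawing without stereo marks does not show: the step is degenerate. The reactant `[N-:6]=[N+:7]=[N:8][C@H:3]1CCC[CH:4]=[C:9]1c1ccco1` is a cyclohexene: a ring of six carbons, with the double bond between C9 and C4. C9 carries a furan ring, attached through the carbon next to the furan oxygen. C3 is the other ring neighbour of C9, and it bears one hydrogen and the azide group, joined through N8. C4 bears one hydrogen as well. Three ring methylene groups run from C4 to C3. The azide chain goes N8, N7, N6, with the formal plus charge on N7 and the formal minus charge on N6, the free end. C3 is a stereocentre as drawn. In the product `[N-:8]=[N+:7]=[N:6][C@@H:4]1CCC[CH:3]=[C:9]1c1ccco1`, C4 is the stereocentre, and N8 is the free end and carries the formal minus charge. C3-C9 rises to a double bond, and C9-C4 drops to a single bond. All barriers rest on electronic energies from B3LYP-D3(BJ)/def2-SVP; each barrier stands above the reactant at its lowest located minimum; a solvent model enters by single points alone, on the geometries optimised in the gas phase. From the gas phase to a conductor-like polarizable continuum model of acetonitrile this step's barrier goes from 24.5 kcal/mol to 22.6 kcal/mol, and the shift is -1.9 kcal/mol. Across the 140 steps counted in this class, this change of medium moves the barrier by -1.7 kcal/mol in the median; -2.6 kcal/mol to -0.7 kcal/mol covers eight of ten steps; this step is not one of the counted; it lies within that span; like most steps that carry a note of their own, this step was left out of the count. Where a further step of this class comes in, its barrier in the gas phase less 1.7 kcal/mol stands for the one in the conductor-like model of acetonitrile, plus or minus 1.0 kcal/mol (so far does the span reach from its median); the margin is on the shift alone, not on how true the continuum model is; the margin of this class is larger than half of its median shift (1.0 kcal/mol against 1.7 kcal/mol): in eight of ten counted steps the barrier shifts the same way, by -2.6 kcal/mol at one end and -0.7 kcal/mol at the other. On the present step 24.5 kcal/mol less 1.7 kcal/mol comes out at 22.8 kcal/mol; the barrier computed in the conductor-like model of acetonitrile is 22.6 kcal/mol; the two lie 0.2 kcal/mol apart, inside the margin; the barrier in the gas phase, left as it is, lies 1.9 kcal/mol from the value computed in the conductor-like model of acetonitrile.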